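Here is my reaction, `Clc1cccc([C:3]2=[C:2](Cl)[C:8](=[O:6])[C:7](=[O:4])[O:1]2)c1>>[O+:4]#[C-:7].Clc1cccc([C:3](=[O:1])[C:2](Cl)=[C:8]=[O:6])c1`: how high is its barrier, and what does its transition state look like?

The forecaster thought at first sight that C7-C8 should be the weakest link of the ring because it saw two carbonyl carbons joined there. To follow that thought, start by reading the ring as drawn. It has five atoms: O1, C3, C2, C8 and C7. C3 carries the aryl ring, which has a chlorine of its own, and C2 carries the other chlorine. C8 bears O6 as a carbonyl oxygen, and C7 bears O4 in the same way. On the right of the arrow, C7 and O4 stand alone as carbon monoxide, and the remaining atoms form one open chain. Two bonds break, O1-C7 and C7-C8. O1-C3 rises to a double bond, C2-C3 drops to a single bond, C8-C2 rises to a double bond, and C7-O4 rises to a triple bond.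

As drawn, from left to right, this step is a loss of carbon monoxide from a furan-2,3-dione to an alpha-oxoketene.

The forecaster reasoned that C7-C8 should stretch well ahead of O1-C7. It reasoned that O1-C7 should keep partial ester-like double-bond character until late. The forecaster expected a well elongated C7-C8 and an O1-C7 stretched only modestly at the transition state. For the height of the climb, the forecaster argued that the chlorine on C2 and the aryl group on C3 should stabilise the developing ketene and enone conjugation. These two groups should then lower the barrier somewhat against an unsubstituted parent. The forecaster concluded that the transition state would be central overall because one bond would be largely broken, the other only begun and the carbon monoxide fragment partly formed.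

Now we can take the calculation one question at a time, in the same order a careful reader would ask them. The level is M06-2X/def2-TZVP//B3LYP-D3(BJ)/def2-SVP in the gas phase and the energies are given in electronic energy, unless something else is named; a barrier is counted from the reactant at its lowest located minimum.

How high is the climb? The barrier in electronic energy above the reactant at its lowest located minimum in the gas phase, always with the saddle point and the minima on both sides as optimised at B3LYP-D3(BJ)/def2-SVP, comes to 34.9 kcal/mol at B3LYP-D3(BJ)/def2-SVP, 34.1 kcal/mol at B3LYP/6-31G(d), 33.5 kcal/mol at B3LYP-D3(BJ)/6-31G(d), 32.7 kcal/mol at M06-2X/6-311+G(d,p) and 34.3 kcal/mol at M06-2X/def2-TZVP. The blind forecast of 31.0 kcal/mol for the barrier in electronic energy above the reactant at its lowest located minimum at M06-2X/def2-TZVP//B3LYP-D3(BJ)/def2-SVP in the gas phase was 3.3 kcal/mol too low.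

The two sides of the arrow can be compared as well, and for them the calculation has a 21.4 kcal/mol reaction energy in electronic energy between the separate, relaxed molecules of the two sides at M06-2X/def2-TZVP//B3LYP-D3(BJ)/def2-SVP in the gas phase.

Next comes the top of the climb itself. The saddle point has a single imaginary frequency of 185i cm-1, and the path runs in one stage.

Take C7 and its neighbour C8: the path opens with C7-C8 at 1.55 Å at the reactant end of the path and arrives at C7-C8 at 2.15 Å at the transition state. The forecast of 2.15 Å for C7-C8 was exactly right, which counts as a hit.

For the bond to the ring oxygen, the same path has O1-C7 at 1.38 Å at the reactant end of the path and then O1-C7 at 2.16 Å at the transition state. The forecast of 1.70 Å for O1-C7 was 0.46 Å too short.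

Lengths alone leave open how far each bond has come, so we need two further measures, one on the atoms and one on the bonds. For these, the bond orders are of Wiberg's kind, in the IAO basis and the charges are IAO charges, at B3LYP-D3(BJ)/def2-SVP.

Begin with the atoms around the leaving carbon. The ring oxygen goes from -0.31 e on O1 at the reactant end of the path to -0.41 e on O1 at the transition state. The leaving carbon goes from 0.47 e on C7 at the reactant end of the path to 0.26 e on C7 at the transition state. Its carbonyl neighbour goes from 0.29 e on C8 at the reactant end of the path to 0.43 e on C8 at the transition state.

Now the bonds, all at the same point of the path. The two breaking bonds come out with a bond order of 0.19 for O1-C7 and a bond order of 0.30 for C7-C8. Among the remaining ring bonds the calculation has a bond order of 1.62 for O1-C3, a bond order of 1.15 for C2-C3 and a bond order of 1.43 for C8-C2. The two carbonyl groups have a bond order of 2.43 for C7-O4 and a bond order of 1.99 for C8-O6.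

That leaves your question about the look of the transition state. O1-C7 stands at 82% of its change in bond order, and C7-C8 stands at 66% of its change in bond order. The forecast that C7-C8 would stretch well ahead of O1-C7 does not hold: O1-C7 is the one ahead. On average the two breaking bonds stand at 74% of their change in bond order. The same structure has a synchronicity of 0.89 at the transition state. The blind forecast that the transition state would be central does not hold: the transition state is late.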